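`C[C:1](C)=[S+:2][O-:9].COCC[C:4]#[CH:3]`

The bonds change in a ring of five atoms, C1, S2, O9, C4 and C3, in the step `C[C:1](C)=[S+:2][O-:9].COCC[C:4]#[CH:3]>>COCC[C:4]1=[CH:3][C:1](C)(C)[S:2][O:9]1`.

The step drawn here, read from left to right, is a 1,3-dipolar cycloaddition of a sulfine (a thiocarbonyl oxide) to an alkyne.

Which bonds are at stake? Two bonds form: C1-C3 and O9-C4. C1 carries two methyl groups and S2 and O9 hang on it in a chain. C3 is the terminal carbon of the alkyne and still bears its hydrogen, while C4 bears the methoxyethyl chain. The oxygen therefore ends up on the substituted carbon, and C1 ends up on the terminal one.

What happens to the bonds already there? C1-S2 drops to a single bond. C3-C4, a triple bond in the alkyne, stands as a double bond in the product. S2-O9 is drawn single on both sides, and the formal charges on S2 and O9 are gone from the drawn product.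

That much can be read from the structures. Three things stay open. How high is the climb to the saddle point? Does that height stay put when the energy is taken at other levels of theory over the same structures? Where does the step end?

The height comes first, and it needs a convention: here the level is ωB97M-V/def2-TZVP//B3LYP-D3(BJ)/def2-SVP in the gas phase, energies are told in electronic energy and a barrier is measured from the separated molecules, save where something else is named. For this saddle point the calculation arrives at a 24.1 kcal/mol barrier at ωB97M-V/def2-TZVP//B3LYP-D3(BJ)/def2-SVP in the gas phase, in electronic energy, above the separated molecules.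

Now the same structures at the other levels. Keeping the structures of the saddle point and of the minima on both sides as B3LYP-D3(BJ)/def2-SVP gave them, the barrier in electronic energy above the separated molecules in the gas phase is 14.4 kcal/mol at B3LYP-D3(BJ)/def2-SVP, 22.1 kcal/mol at B3LYP/6-31G(d), 24.7 kcal/mol at M06-2X/def2-TZVP, 14.1 kcal/mol at PBE0-D3(BJ)/def2-SVP and 24.1 kcal/mol at ωB97M-V/def2-TZVP.

How far does each stand from the level that produced the geometries? Taking them in turn, set against B3LYP-D3(BJ)/def2-SVP, B3LYP/6-31G(d)//B3LYP-D3(BJ)/def2-SVP raises the barrier, counted from the separated molecules, by 7.7 kcal/mol; both barriers are in electronic energy in the gas phase. Next in the row, set against B3LYP-D3(BJ)/def2-SVP, M06-2X/def2-TZVP//B3LYP-D3(BJ)/def2-SVP raises the barrier, counted from the separated molecules, by 10.3 kcal/mol; both barriers are in electronic energy in the gas phase. Third, set against B3LYP-D3(BJ)/def2-SVP, PBE0-D3(BJ)/def2-SVP//B3LYP-D3(BJ)/def2-SVP moves the barrier, counted from the separated molecules, by 0.3 kcal/mol: the two values count as about the same; both barriers are in electronic energy in the gas phase.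

That leaves the end of the path, the neutral ring with its carbon-carbon double bond.

The step has a reaction energy of -51.5 kcal/mol at B3LYP-D3(BJ)/def2-SVP in the gas phase, in electronic energy, between the minima at the two ends of the path.

The step has a reaction energy of -43.7 kcal/mol at ωB97M-V/def2-TZVP//B3LYP-D3(BJ)/def2-SVP in the gas phase, in electronic energy, between the minima at the two ends of the path.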